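Let us start with the drawing on the board: `CC(=O)c1ccc([C:3]2=[CH:6][CH2:1]O[CH2:8]2)cc1>>CC(=O)c1ccc(-[c:3]2[cH:6][cH:1]o[cH:8]2)cc1.[H][H]`. The reactant holds a five-membered ring with one oxygen in it. C1 and C8 both stand next to that oxygen, and each carries a hydrogen that is about to go, H1 on C1 and H8 on C8. C3 bears a benzene ring with an acetyl group at its para position. C6 carries one hydrogen and lies between C3 and C1.

The step drawn here, read from left to right, is a loss of dihydrogen from a five-membered ring (a 1,4-elimination across the ring).

As drawn, H1-H8 forms, while H1-C1 and C8-H8 break. Inside the ring, C1-C6 and C3-C8 gain double-bond character, and C6-C3 drops to a single bond. How high does the saddle point of this change stand? How many numbers can carry the name barrier for that one saddle point? And where does the path end?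

We fix our convention now: the level is ωB97M-V/def2-TZVP//B3LYP-D3(BJ)/def2-SVP in the gas phase and the energies are given in electronic energy, unless something else is named; a barrier is counted from the reactant at its lowest located minimum. On that footing, the calculation finds a barrier in electronic energy above the reactant at its lowest located minimum at ωB97M-V/def2-TZVP//B3LYP-D3(BJ)/def2-SVP in the gas phase that comes to 54.0 kcal/mol.

Now we walk through the kinds of energy, one at a time. Zero-point energy is the energy of vibration that a molecule keeps even in its lowest vibrational state. Including it brings us to a barrier in electronic energy with zero-point energy above the reactant at its lowest located minimum at ωB97M-V/def2-TZVP//B3LYP-D3(BJ)/def2-SVP in the gas phase that comes to 49.4 kcal/mol.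

Next in line is the enthalpy. For this saddle point we write down a barrier in enthalpy above the reactant at its lowest located minimum at ωB97M-V/def2-TZVP//B3LYP-D3(BJ)/def2-SVP in the gas phase that comes to 48.9 kcal/mol.

Then comes the free energy. Its harmonic form gives a barrier in free energy (harmonic, 1 atm) above the reactant at its lowest located minimum at ωB97M-V/def2-TZVP//B3LYP-D3(BJ)/def2-SVP in the gas phase that comes to 50.2 kcal/mol.

What happens when the low modes get their own treatment? We arrive at a barrier in free energy (low modes after Grimme, 1 atm) above the reactant at its lowest located minimum at ωB97M-V/def2-TZVP//B3LYP-D3(BJ)/def2-SVP in the gas phase that comes to 50.0 kcal/mol.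

The standard state is the last thing to change on this road. The harmonic form now gives a barrier in free energy (harmonic, 1 M) above the reactant at its lowest located minimum at ωB97M-V/def2-TZVP//B3LYP-D3(BJ)/def2-SVP in the gas phase that comes to 50.2 kcal/mol. With the low modes treated apart, we have a barrier in free energy (low modes after Grimme, 1 M) above the reactant at its lowest located minimum at ωB97M-V/def2-TZVP//B3LYP-D3(BJ)/def2-SVP in the gas phase that comes to 50.0 kcal/mol.

Now we keep the geometries and change the method. On the geometries optimised at B3LYP-D3(BJ)/def2-SVP, the saddle point's and those of the minima on both sides, the barrier in electronic energy above the reactant at its lowest located minimum in the gas phase comes to 51.3 kcal/mol at B3LYP-D3(BJ)/def2-SVP, 55.6 kcal/mol at M06-2X/6-311+G(d,p), 56.3 kcal/mol at M06-2X/6-31G(d), 55.5 kcal/mol at ωB97X-D/6-311+G(d,p) and 54.0 kcal/mol at ωB97M-V/def2-TZVP.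

Three of these entries can also be read as shifts. The first is that going from B3LYP-D3(BJ)/def2-SVP to M06-2X/6-311+G(d,p)//B3LYP-D3(BJ)/def2-SVP, in electronic energy in the gas phase, raises the barrier, counted from the reactant at its lowest located minimum, by 4.3 kcal/mol. The second is that going from B3LYP-D3(BJ)/def2-SVP to M06-2X/6-31G(d)//B3LYP-D3(BJ)/def2-SVP, in electronic energy in the gas phase, raises the barrier, counted from the reactant at its lowest located minimum, by 5.0 kcal/mol. The third is that going from B3LYP-D3(BJ)/def2-SVP to ωB97X-D/6-311+G(d,p)//B3LYP-D3(BJ)/def2-SVP, in electronic energy in the gas phase, raises the barrier, counted from the reactant at its lowest located minimum, by 4.2 kcal/mol.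

Where does the step lead? The calculation ends the path with a reaction energy of 12.5 kcal/mol in electronic energy between the minima at the two ends of the path at B3LYP-D3(BJ)/def2-SVP in the gas phase. Beside it stands a reaction energy of 13.9 kcal/mol in electronic energy between the minima at the two ends of the path at ωB97M-V/def2-TZVP//B3LYP-D3(BJ)/def2-SVP in the gas phase.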